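I start with what is drawn. The two partners are `C1C[N+:3]([O-:4])=[CH:9]C1` and `C/[CH:2]=[CH:8]/[N+](=O)[O-]`. In the first, N3 carries O4 and is double-bonded to C9. N3 and C9 stand in a five-membered ring, and C9 bears one hydrogen and one ring methylene group. In the second, C2 carries the methyl group and C8 carries the nitro group. C2 and C8 share the double bond, with methyl and nitro trans across it.

What has to happen? O4 and C9 are the two ends of the dipole, and each must bond to one alkene carbon. That leaves two pairings. One pairing gives `C1C[N+:3]([O-:4])=[CH:9]C1.C/[CH:2]=[CH:8]/[N+](=O)[O-]>>C[C@H:2]1[O:4][N:3]2CCC[C@H:9]2[C@@H:8]1[N+](=O)[O-]`. There C9-C8 forms and O4-C2 forms, and I call these the nitro-bearing carbon at carbon paths. The other pairing gives `C1C[N+:3]([O-:4])=[CH:9]C1.C/[CH:2]=[CH:8]/[N+](=O)[O-]>>C[C@H:2]1[C@H:9]2CCC[N:3]2[O:4][C@@H:8]1[N+](=O)[O-]`. There C9-C2 forms and O4-C8 forms, and I call these the nitro-bearing carbon at oxygen paths. On every path C9-N3 drops to a single bond, and C2-C8 drops to a single bond. Each pairing comes in an endo and an exo form. That is four paths from the same two molecules.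

What would one expect from the structures alone? The forecaster reasoned that the nitro group would leave C2 the carbon best able to accept a bond from O4. It thought that C8 would pair well with C9. It argued that the other pairing would send O4 to a carbon already deactivated by the nitro group. Within each pairing the forecaster expected that exo would lie below endo. It reasoned that the endo approach would bring the nitro group close to the ring methylene groups. The forecaster expected that the exo nitro-bearing carbon at carbon path would have the lowest barrier, and that its endo partner would come next. It expected that the exo nitro-bearing carbon at oxygen path would come third, and that the endo one would be highest.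

Now the energies. Unless something else is named, an energy here is an electronic energy at ωB97M-V/def2-TZVP on geometries from B3LYP-D3(BJ)/def2-SVP in the gas phase and a barrier is counted from the separated molecules. The blind forecast that the barriers would rise in the order the exo nitro-bearing carbon at carbon path, the endo nitro-bearing carbon at carbon path, the exo nitro-bearing carbon at oxygen path and the endo nitro-bearing carbon at oxygen path does not hold: in rising order of the barrier in electronic energy above the separated molecules at ωB97M-V/def2-TZVP//B3LYP-D3(BJ)/def2-SVP in the gas phase: the endo nitro-bearing carbon at carbon path, 0.5 kcal/mol; the exo nitro-bearing carbon at carbon path, 4.4 kcal/mol; the endo nitro-bearing carbon at oxygen path, 8.4 kcal/mol; the exo nitro-bearing carbon at oxygen path, 10.3 kcal/mol.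

I set the two carbon at carbon paths beside each other. The barrier in electronic energy above the separated molecules at ωB97M-V/def2-TZVP//B3LYP-D3(BJ)/def2-SVP in the gas phase of the exo nitro-bearing carbon at carbon path lies 3.9 kcal/mol above that of the endo nitro-bearing carbon at carbon path. The endo nitro-bearing carbon at carbon path is favoured over the exo nitro-bearing carbon at carbon path, of the paths computed. Now the two endo paths. The barrier in electronic energy above the separated molecules at ωB97M-V/def2-TZVP//B3LYP-D3(BJ)/def2-SVP in the gas phase of the endo nitro-bearing carbon at oxygen path lies 7.9 kcal/mol above that of the endo nitro-bearing carbon at carbon path. Over all four paths I find a range of 9.8 kcal/mol between the lowest and the highest value of the barrier in electronic energy above the separated molecules at ωB97M-V/def2-TZVP//B3LYP-D3(BJ)/def2-SVP in the gas phase in the series.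

I go through the transition states now, one path at a time, asking how far each new bond has come. Bond orders are Wiberg bond orders in the IAO basis and charges are IAO charges, at B3LYP-D3(BJ)/def2-SVP.

I begin with the exo nitro-bearing carbon at carbon path. C9-C8 has made 33% of its change in bond order at the transition state of the exo nitro-bearing carbon at carbon path, and O4-C2 has made 51% of its change in bond order. The transition state of the exo nitro-bearing carbon at carbon path is central. This path comes to a reaction energy on the exo nitro-bearing carbon at carbon path of -34.4 kcal/mol in electronic energy between the separate, relaxed molecules of the two sides at ωB97M-V/def2-TZVP//B3LYP-D3(BJ)/def2-SVP in the gas phase.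

I turn to the exo nitro-bearing carbon at oxygen path, where the new bonds are C9-C2 and O4-C8. C9-C2 has made 51% of its change in bond order at the transition state of the exo nitro-bearing carbon at oxygen path, and O4-C8 has made 29% of its change in bond order. C9-C2 is further along than O4-C8 at the transition state of the exo nitro-bearing carbon at oxygen path. The transition state of the exo nitro-bearing carbon at oxygen path is central. This path comes to a reaction energy on the exo nitro-bearing carbon at oxygen path of -33.8 kcal/mol in electronic energy between the separate, relaxed molecules of the two sides at ωB97M-V/def2-TZVP//B3LYP-D3(BJ)/def2-SVP in the gas phase.

The endo nitro-bearing carbon at oxygen path has the same two new bonds. C9-C2 has made 52% of its change in bond order at the transition state of the endo nitro-bearing carbon at oxygen path, and O4-C8 has made 25% of its change in bond order. C9-C2 is further along than O4-C8 at the transition state of the endo nitro-bearing carbon at oxygen path. The transition state of the endo nitro-bearing carbon at oxygen path is early. This path comes to a reaction energy on the endo nitro-bearing carbon at oxygen path of -34.7 kcal/mol in electronic energy between the separate, relaxed molecules of the two sides at ωB97M-V/def2-TZVP//B3LYP-D3(BJ)/def2-SVP in the gas phase.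

That leaves the endo nitro-bearing carbon at carbon path. C9-C8 has made 32% of its change in bond order at the transition state of the endo nitro-bearing carbon at carbon path, and O4-C2 has made 55% of its change in bond order. At the transition state of the endo nitro-bearing carbon at carbon path, C9-C8 is less advanced than O4-C2. The transition state of the endo nitro-bearing carbon at carbon path is central. This path comes to a reaction energy on the endo nitro-bearing carbon at carbon path of -33.2 kcal/mol in electronic energy between the separate, relaxed molecules of the two sides at ωB97M-V/def2-TZVP//B3LYP-D3(BJ)/def2-SVP in the gas phase.

Now I look at C9 on all four paths. In rising order of the charge on C9 at the transition state: the endo nitro-bearing carbon at oxygen path, -0.04 e, and the exo nitro-bearing carbon at oxygen path, -0.04 e, about the same; the endo nitro-bearing carbon at carbon path, 0.00 e, and the exo nitro-bearing carbon at carbon path, 0.00 e, about the same.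

Does this charge go along with the barrier?

Among the four paths, in every pair that differs in both, the lower barrier in electronic energy above the separated molecules at ωB97M-V/def2-TZVP//B3LYP-D3(BJ)/def2-SVP in the gas phase goes with the more positive charge on C9 at the transition state; in two further pairs the barrier differs though that charge does not.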